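`C=C/[CH:3]=[CH:1]\[CH:8]=[CH:6]/[CH2:4]C(=O)OCC>>C=C[CH2:3]/[CH:1]=[CH:8]\[CH:6]=[CH:4]\C(=O)OCC`

`C=C/[CH:3]=[CH:1]\[CH:8]=[CH:6]/[CH2:4]C1CCC1>>C=C[CH2:3]/[CH:1]=[CH:8]\[CH:6]=[CH:4]\C1CCC1`

Each of the two reactions drawn here, read from left to right, is a [1,5]-sigmatropic hydrogen shift.

Same skeleton in both, the ethoxycarbonyl member and the cyclobutyl member: an open seven-carbon chain with three conjugated double bonds. Reading along it, a terminal vinyl group is attached to C3, C3 is double-bonded to C1, C1 is single-bonded to C8, C8 is double-bonded to C6, and C6 is single-bonded to C4. C4 is a saturated carbon with two hydrogens, one of them H4, and the varied group. The hydrogen H4 goes from one end of the five-carbon stretch to the other: H4-C3 forms and H4-C4 breaks. Along the stretch, C4-C6 rises to a double bond, C8-C1 rises to a double bond, C6-C8 drops to a single bond and C1-C3 drops to a single bond. The one thing changed is the group on C4, directly on an atom that loses a bond. The ethoxycarbonyl group is an ester joined through its carbonyl carbon, with an ethyl on the single-bonded oxygen. The cyclobutyl group is a saturated four-membered carbon ring joined through one ring carbon. In each product C3 is a methylene carbon between the vinyl group and a conjugated diene, and the varied group is attached to the diene's end carbon, C4.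

At 1.0 kcal/mol or less a gap counts as too close to call; electronic energy and the gas phase apply to every barrier here; the two barriers have the same kind of zero: the reactant at its lowest located minimum; the geometries come from B3LYP-D3(BJ)/def2-SVP for both levels.

For the ethoxycarbonyl member the barrier at M06-2X/def2-TZVP is 39.6 kcal/mol, for the cyclobutyl member it is 42.5 kcal/mol: the two lie 2.9 kcal/mol apart, and the ethoxycarbonyl member has the lower barrier.

The barriers at ωB97M-V/def2-TZVP are 39.2 kcal/mol for the ethoxycarbonyl member and 41.9 kcal/mol for the cyclobutyl member; between the two lies a gap of 2.7 kcal/mol, the ethoxycarbonyl member being the lower.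

The barriers move by -0.4 kcal/mol for the ethoxycarbonyl member and by -0.6 kcal/mol for the cyclobutyl member between M06-2X/def2-TZVP and ωB97M-V/def2-TZVP; the cyclobutyl member's barrier less the ethoxycarbonyl member's makes a gap of +2.9 kcal/mol before the change and of +2.7 kcal/mol after, a move of 0.2 kcal/mol.

Over 243 counted pairs, made of 139 reactions of this class, by size, the median move is 0.2 kcal/mol for a barrier and 0.2 kcal/mol for a gap, and eight gaps of ten move by 0.5 kcal/mol or less; the order that is called at M06-2X/def2-TZVP, in 111 pairs, stands at ωB97M-V/def2-TZVP in 102, is turned round in none and is too close to call in 9; the class's count takes in this pair too.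

When a further pair of the class is taken up, carry the gap over from M06-2X/def2-TZVP to ωB97M-V/def2-TZVP unchanged and allow 0.5 kcal/mol, which covers eight cases of ten; a barrier's own median move, 0.2 kcal/mol, does not exceed a gap's 0.2 kcal/mol; the 0.5 kcal/mol comes from the spread of the gaps' moves and says nothing of the error of either level.

Worked on this pair: a move of 0.2 kcal/mol, within the allowance of 0.5 kcal/mol; the pair's order holds: the ethoxycarbonyl member has the lower barrier at M06-2X/def2-TZVP and at ωB97M-V/def2-TZVP.

How often such an estimate holds was counted on some computed cases of the class; for further cases it may hold less often.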